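The left side of this step is `CN(C)[C]COc1ccccc1`, the right side is `CN(C)/C=C/Oc1ccccc1`, and with labels on the reacting atoms the step is `C[N:6](C)[C:9][CH2:5]Oc1ccccc1>>C[N:6](C)/[CH:9]=[CH:5]/Oc1ccccc1`. As drawn, from left to right, this step is a 1,2-shift of hydrogen in a singlet carbene.

As a synthetic chemist, I start with what sits around the two reacting carbons. C9 is the carbene carbon. As drawn, it has two neighbours and carries no hydrogen. One neighbour is N6, the nitrogen of a dimethylamino group, and the other is C5. N6 carries two methyl groups and has C9 as its third partner.

Next door, C5 carries two hydrogens, one of them named H5, and the oxygen of a phenoxy group. That oxygen links C5 to a benzene ring of six carbons. Reading along the chain gives the nitrogen N6, then C9, then C5, then the phenoxy oxygen, with the two reacting carbons in the middle and one heteroatom on each.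

Reactant and product are isomers, with the same atoms on both sides. The hydrogen H5 is the one atom that changes partners. H5-C5 breaks. H5-C9 forms. C5-C9 rises to a double bond. N6-C9 is drawn as a single line on both sides, and the drawing shows no change there. The two methyl groups and the phenoxy group carry the same bonds on the right as on the left.

What is new in the product is the carbon-carbon double bond and the hydrogen on C9. C9 now bears N6 and the former H5, while C5 bears the phenoxy oxygen and one hydrogen. The drawing places the dimethylamino and phenoxy groups trans across the new double bond.

B3LYP-D3(BJ)/def2-SVP for energies, geometries and harmonic frequencies alike, an ideal gas at 298.15 K and 1 atm; in this class one molecule passes through the saddle point, and barriers count from the reactant at its lowest located minimum. Added here are the changes in zero-point energy and thermal enthalpy and the entropy term, which is minus the temperature times the change in entropy. In electronic energy 34.1 kcal/mol, in free energy 30.3 kcal/mol: this reaction's correction comes to -3.8 kcal/mol. One molecule keeps its translation and nearly all its rotation: the entropy term alone comes to -0.4 kcal/mol. In the 117 reactions counted for this class the median correction is -1.6 kcal/mol, four in five from -2.6 kcal/mol to -0.8 kcal/mol; here it lies under that range. For a further reaction of the class: its electronic barrier less 1.6 kcal/mol, margin 1.0 kcal/mol: enough in at least four of five counted reactions. For this reaction the median correction gives 32.5 kcal/mol, the computed barrier 30.3 kcal/mol: a gap of 2.2 kcal/mol, outside the margin.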